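Note to self on one step: the carbodiimide has a methyl group on one nitrogen and an isopropyl group on the other, and the acid has a methyl group on its carbonyl carbon, as drawn here with labels: `CN=[C:4]=[N:3]C(C)C.C[C:1](=[O:5])[OH:2]>>C/N=[C:4](/[NH:3]C(C)C)[O:5][C:1](C)=[O:2]`. As drawn, from left to right, this step is an addition of a carboxylic acid to a carbodiimide over a ring of six, giving the O-acylisourea.

Left side, molecule one: C4 is the central carbon of the carbodiimide, double-bonded to N3, and N3 bears the isopropyl group. The nitrogen bearing the methyl group is the other one on C4. Left side, molecule two: this is acetic acid, where C1 is the carboxyl carbon, O5 its carbonyl oxygen, O2 its hydroxyl oxygen and H2 the hydrogen on O2. The right side is a single molecule, with the acetyl unit of the acid attached to C4 through O5. Two bonds are new there: N3-H2, which puts the hydrogen on the isopropyl-bearing nitrogen, and C4-O5, which joins the two molecules. One bond is gone: O2-H2. As drawn, N3-C4 drops to a single bond. O5-C1 drops to a single bond, which leaves O5 as the link between C1 and C4. C1-O2 rises to a double bond, which makes O2 the carbonyl oxygen of the product.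

The class is one in which two molecules become one; a reaction energy here is the product side's energy less the reactant side's, taken between the separate, relaxed molecules of the two sides; the level is B3LYP-D3(BJ)/def2-SVP in the gas phase, for geometries and harmonic frequencies too; 298.15 K, every species an ideal gas at 1 atm; the entropy term means minus the temperature times the entropy of the product side less that of the reactant side, so lost entropy shows as a plus. A correction of +15.4 kcal/mol leads from this step's reaction energy of -20.9 kcal/mol in electronic energy to -5.5 kcal/mol in free energy. By itself the entropy term is +13.4 kcal/mol: of two molecules' translation and rotation only one molecule's is left in the product; zero-point energy and thermal enthalpy make up the other +2.0 kcal/mol of the correction. Whatever the class, over 30,148 computed steps in which two molecules become one, the largest with 28 non-hydrogen atoms, +18.1 kcal/mol is the median correction, and from +16.0 kcal/mol to +19.8 kcal/mol lie four in five; for a step whose class is not counted, that gives the rule by the count of molecules: electronic reaction energy plus 18.1 kcal/mol, margin 2.1 kcal/mol. That count is mostly of cycloadditions, though, and a whole class of any kind can lie outside its margin, often at about 15 kcal/mol. Narrowed to this class (71 counted steps) the median correction is +15.3 kcal/mol and four in five fall between +14.6 kcal/mol and +16.4 kcal/mol; this step lies inside that range. The class's own rule puts the reaction energy in free energy of a further step of the class at its electronic reaction energy plus 15.3 kcal/mol, margin 1.1 kcal/mol (how far that range reaches from its median: at least four in five of the counted steps stay within that margin); neither margin says how accurate a reaction energy is at this level: each measures the spread of the correction. Here the rule by the count of molecules yields -2.8 kcal/mol and the calculation -5.5 kcal/mol: a gap of 2.7 kcal/mol, outside that rule's margin of 2.1 kcal/mol. By the class's rule the estimate is -20.9 kcal/mol plus 15.3 kcal/mol, or -5.6 kcal/mol: a gap of 0.1 kcal/mol to the computed -5.5 kcal/mol, inside that rule's margin of 1.1 kcal/mol; of the two the class's rule lands nearer.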